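Reading this scheme as a bench chemist, I start with what sits on and next to the reacting carbons: `[H]/N=[C:3](/[NH2:9])[CH:7](C)[C:5]#N>>C[CH:7]=[C:3]=N.N#[C:5][NH2:9]`. In this step a carbon-nitrogen bond forms, a carbon-carbon bond breaks, a carbon-nitrogen bond breaks and a carbon-carbon single bond becomes a double bond; the steps of its class, steps that start from one molecule, taken from two public data sets and computed anew, all share this pattern of bonds between the same elements. For the class it counts which bonds change and which of them share an atom, nothing else in the molecule; no member has more than 10 non-hydrogen atoms.

The starting material is one small open chain, and all species are drawn neutral. C3 carries two nitrogens: the amino nitrogen N9 on a single bond, and an imine nitrogen with its hydrogen on a double bond. Its neighbour C7 is a branching carbon that bears one hydrogen, a methyl group and the cyano group, whose carbon is C5. The chain from N9 to C5 runs through C3 and C7. In this step N9-C5 forms, C7-C5 breaks, C3-N9 breaks, and C7-C3 rises to a double bond. At the saddle point N9, C3, C7 and C5 form a ring of four atoms. One molecule gives two. In the cyanamide, C5 now bears the amino group N9 on a single bond. In the other product, a ketenimine, C3 stands between two double bonds, one to C7 and one to the imine nitrogen, and C7 now bears its hydrogen and its methyl group.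

In this class one molecule passes through the saddle point; level, geometries and harmonic frequencies: B3LYP-D3(BJ)/def2-SVP, gas phase; both barriers count from the minimum at the reactant end of the path. Vibrations keep half a quantum each even at absolute zero: the zero-point energy; its change on the way to the saddle point goes into the barrier. In electronic energy the barrier is 92.1 kcal/mol, with zero-point energy 90.1 kcal/mol: this step's correction comes to -2.0 kcal/mol. 387 steps counted for the class: a median correction of -2.6 kcal/mol, four in five between -3.4 kcal/mol and -1.6 kcal/mol; this step's correction lies inside that range. On a further step of the class take 2.6 kcal/mol off the electronic barrier and keep a margin of 1.0 kcal/mol: that held in at least four of five counted steps. The rule's answer for this step is 89.5 kcal/mol, the calculated barrier 90.1 kcal/mol; they part by 0.6 kcal/mol: inside the margin.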